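`[BH3-:4][NH3+:7].Fc1c(F)c(F)c([C:3](C2CC2)=[O:1])c(F)c1F>>[BH2:4][NH2:7].Fc1c(F)c(F)c([C@H:3](C2CC2)[OH:1])c(F)c1F`

`[BH3-:4][NH3+:7].N#Cc1ccc([C:3](C2CC2)=[O:1])cc1>>[BH2:4][NH2:7].N#Cc1ccc([C@@H:3](C2CC2)[OH:1])cc1`

One class holds both reactions shown: taken from left to right as drawn, either one is a transfer of two hydrogens from an amine borane to a carbonyl group.

Same in both: the amine borane `[BH3-][NH3+]` stands on the left-hand side, and `BN` stands on the right-hand side. Its partner on the left is a ketone with a cyclopropyl ring on the carbonyl carbon C3: `O=C(c1c(F)c(F)c(F)c(F)c1F)C1CC1` in the pentafluorophenyl member, `N#Cc1ccc(C(=O)C2CC2)cc1` in the 4-cyanophenyl member. On the right that partner has become a secondary alcohol: `O[C@H](c1c(F)c(F)c(F)c(F)c1F)C1CC1` in the pentafluorophenyl member, `N#Cc1ccc([C@H](O)C2CC2)cc1` in the 4-cyanophenyl member.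

Bond changes, noted once for both members. The right-hand side has H7-O1 and H4-C3, which the left-hand side lacks. H7-N7 and B4-H4 are gone from it. H7 sits on N7 on the left and on O1 on the right; H4 sits on B4 on the left and on C3 on the right. C3-O1 drops to a single bond.

The one group that is changed is the ring on C3: pentafluorophenyl in one member, 4-cyanophenyl in the other. On both sides of each reaction it sits directly on C3, an atom whose bonds change. The five fluorines and the cyano group are further off: they stand on the ring, and the cyano group is on the ring carbon opposite the one bonded to C3.

Lower means more negative or less positive, and a lower member is named only where the two differ by more than 1.0 kcal/mol; neither the kind of energy nor the medium changes: each number is an electronic reaction energy in the gas phase; the structures of reactants and products were optimised once, at B3LYP-D3(BJ)/def2-SVP, and both levels use them; right-hand side less left-hand side, taken between the separate, relaxed molecules of the two sides: that is either member's reaction energy.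

At B3LYP-D3(BJ)/def2-SVP the pentafluorophenyl member shows a reaction energy of -18.5 kcal/mol, the 4-cyanophenyl member one of -14.4 kcal/mol, so that the pentafluorophenyl member lies 4.1 kcal/mol lower.

The pentafluorophenyl member has a reaction energy of -21.3 kcal/mol at ωB97M-V/def2-TZVP, the 4-cyanophenyl member one of -17.4 kcal/mol: the pentafluorophenyl member is lower in reaction energy by 3.9 kcal/mol.

The 4-cyanophenyl member's reaction energy less the pentafluorophenyl member's equals the energy of an exchange on paper, in which the 4-cyanophenyl member's reaction runs forwards and the pentafluorophenyl member's backwards.

As the level changes, the pentafluorophenyl member's reaction energy shifts by -2.8 kcal/mol, the 4-cyanophenyl member's by -3.0 kcal/mol; that takes the difference from +4.1 kcal/mol to +3.9 kcal/mol: a change of 0.2 kcal/mol.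

The count for this class covers 275 pairs built from 255 reactions: a reaction energy shifts by 1.7 kcal/mol in the median, a difference by 0.5 kcal/mol (sizes only); eight in ten differences change by 1.3 kcal/mol at most; ranking is possible at B3LYP-D3(BJ)/def2-SVP for 200 pairs: at ωB97M-V/def2-TZVP the ranking comes out the same in 185, opposite in none, too close to call in 15; this pair is one of the pairs counted for the class.

For a pair of the class that was not counted, take the difference at ωB97M-V/def2-TZVP to be its value at B3LYP-D3(BJ)/def2-SVP: within 1.3 kcal/mol of that value eight times out of ten; of the 200 ranked pairs the ranking survives in 185; single reaction energies are shifted at least twice as much, 1.7 kcal/mol against 0.5 kcal/mol in the median; the counts compare one setting with the other and give no verdict on either level.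

In this pair the difference changes by 0.2 kcal/mol, within the rule's 1.3 kcal/mol; the ranking is the same both times: the pentafluorophenyl member lies lower at B3LYP-D3(BJ)/def2-SVP and at ωB97M-V/def2-TZVP.

How often such an estimate holds was counted on some computed cases of the class; for further cases it may hold less often.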